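The molecule `[CH2:1]=[C:2]([CH2:5][Se@:3](C)=[O:4])C(F)(F)F` carries a trifluoromethyl group on C2, and the molecule `[CH2:1]=[C:2]([CH2:5][Se@@:3](C)=[O:4])OC(C)(C)C` carries a tert-butoxy group on that same atom. Everything else in the two is alike: selenium bears a methyl group and the oxygen O4, the methylene C5 joins selenium to C2, and the methylene end C1 is double-bonded to C2.

The reaction as drawn for the trifluoromethyl member is `C[Se@@:3]([CH2:5][C:2](C(F)(F)F)=[CH2:1])=[O:4]>>C[Se:3][O:4][CH2:1][C:2](C(F)(F)F)=[CH2:5]`, and the tert-butoxy member has the same bond changes. O4 closes onto C1, and the new C1-O4 bond forms. C5-Se3 breaks. C1-C2 drops to a single bond, C2-C5 rises to a double bond, and Se3-O4 drops to a single bond. The reacting atoms form a ring of five atoms at the transition state. The varied group therefore stands on C2, which sits next to both C1 and C5 and neither receives nor gives up a neighbour.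

What should the group on C2 do to the barrier? The forecaster reasoned that the trifluoromethyl group would pull electron density out of the alkene and would leave C1 more receptive to the incoming oxygen. The departure of selenium from C5 should also be tolerated better beside that group. The tert-butoxy group was expected to do the opposite and to push lone-pair density into the double bond. That donation should make C1 electron-rich and should repel the approaching oxygen. The forecaster concluded that the trifluoromethyl member would have the lower barrier. The forecaster reasoned that both effects would act through a central carbon and would limit the gap between the members.

Energies are given in electronic energy at ωB97M-V/def2-TZVP//B3LYP-D3(BJ)/def2-SVP in the gas phase, unless something else is named, and a barrier is counted from the reactant at its lowest located minimum. The blind forecast that the trifluoromethyl member would have the lower barrier holds: the barrier in electronic energy above the reactant at its lowest located minimum at ωB97M-V/def2-TZVP//B3LYP-D3(BJ)/def2-SVP in the gas phase for the trifluoromethyl member, 15.1 kcal/mol, is lower than that for the tert-butoxy member, 23.6 kcal/mol. As to the size of the gap, the blind forecast of 2.0 kcal/mol for the gap by which the trifluoromethyl member would lie below the other, both barriers taken in electronic energy above the reactant at its lowest located minimum at ωB97M-V/def2-TZVP//B3LYP-D3(BJ)/def2-SVP in the gas phase, came out 6.5 kcal/mol too small. Set side by side in the calculation, the barrier in electronic energy above the reactant at its lowest located minimum at ωB97M-V/def2-TZVP//B3LYP-D3(BJ)/def2-SVP in the gas phase of the trifluoromethyl member lies 8.5 kcal/mol below that of the tert-butoxy member.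

What does each transition state look like? Bond orders are Wiberg bond orders in the IAO basis, at B3LYP-D3(BJ)/def2-SVP. Take C1-O4, the bond that forms at the methylene end of the alkene. In the optimised structures, C1-O4 at the transition state of the trifluoromethyl member, 2.04 Å, is shorter than that bond at the transition state of the tert-butoxy member, 2.16 Å. For the same bond, the share of its change in bond order that C1-O4 has made at the transition state of the tert-butoxy member, 31%, and that at the transition state of the trifluoromethyl member, 36%, are about the same.

Now the breaking bond, C5-Se3. C5-Se3 at the transition state of the tert-butoxy member, 2.56 Å, is longer than that bond at the transition state of the trifluoromethyl member, 2.42 Å. In bond order, the share of its change in bond order that C5-Se3 has made at the transition state of the trifluoromethyl member, 40%, is smaller than that at the transition state of the tert-butoxy member, 51%.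

How do the two bonds stand within each member? At the transition state of the tert-butoxy member, C1-O4 is less advanced than C5-Se3. At the transition state of the trifluoromethyl member, C5-Se3 and C1-O4 are about equally far along. Along the path, the transition state of the tert-butoxy member is central, and the transition state of the trifluoromethyl member is early.

Where does the step end? The reaction energy in electronic energy between the separate, relaxed molecules of the two sides at ωB97M-V/def2-TZVP//B3LYP-D3(BJ)/def2-SVP in the gas phase for the tert-butoxy member, -12.8 kcal/mol, is higher than that for the trifluoromethyl member, -14.3 kcal/mol.

The method used for the geometries gives barriers of its own, and the barrier in electronic energy above the reactant at its lowest located minimum at B3LYP-D3(BJ)/def2-SVP in the gas phase for the trifluoromethyl member, 8.0 kcal/mol, is lower than that for the tert-butoxy member, 13.4 kcal/mol.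

Does the C1-O4 distance at the transition state go with the barrier in this pair?

In this pair the lower barrier in electronic energy above the reactant at its lowest located minimum at ωB97M-V/def2-TZVP//B3LYP-D3(BJ)/def2-SVP in the gas phase goes with the shorter C1-O4 distance at the transition state.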